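`Fc1ccc([N:3]=[N+:4]=[N-:6])cc1.C/[CH:2]=[CH:7]/OC(F)(F)F`

Two bonds have to be made in this step, N3-C2 and N6-C7, and C2-C7 and N3-N4 each drop to a single bond. Every pair of atoms bonded on the left of the arrow stays bonded on the right. The reaction as drawn is `Fc1ccc([N:3]=[N+:4]=[N-:6])cc1.C/[CH:2]=[CH:7]/OC(F)(F)F>>C[C@@H:2]1[N:3](c2ccc(F)cc2)[N:4]=[N:6][C@H:7]1OC(F)(F)F`. As drawn, from left to right, this step is a 1,3-dipolar cycloaddition of an azide to an alkene.

The azide carries a chain of three nitrogens, N3, N4 and N6, with N3 bonded to an aromatic ring that has a fluorine on the carbon opposite. The formal charges are plus on N4 and minus on N6. The alkene has its double bond between C2 and C7. C2 bears a methyl group and one hydrogen; C7 bears a trifluoromethoxy group and one hydrogen, and the two substituents are drawn trans across the double bond. The two ends of the nitrogen chain are the atoms that are joined to the alkene carbons: N3 goes to C2, and N6 goes to C7. Each alkene carbon gains one bond to nitrogen, and each end of the nitrogen chain gains one bond to carbon. The drawn product holds a five-membered ring of three nitrogens and two carbons, and it carries no formal charges. In that product N3 keeps the aromatic ring, C2 keeps the methyl group and C7 keeps the trifluoromethoxy group, so these two groups stand on neighbouring ring carbons.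

Following the path calls for a common footing for energies and bond orders. The setting, unless another is named: electronic energy, B3LYP-D3(BJ)/def2-SVP, the gas phase, with a barrier measured from the complex of the two partners. By bond order is meant the Wiberg bond order in the IAO basis.

What are the distances N3-C2 and N6-C7 at the opening point of the stretch? The point at 3% of the stretch of the path in which the bonds change has an electronic energy at B3LYP-D3(BJ)/def2-SVP in the gas phase of 11.8 kcal/mol above the complex of the two partners, with 2.50 Å for N3-C2 (bond order 0.06), 2.59 Å for N6-C7 (0.05).

Where does the transition state lie? The transition state lies at 43% of the stretch of the path in which the bonds change.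

How far have the two forming bonds come at that transition state? At the transition state the two forming bonds stand, on average, at 36% of their change in bond order; under 40% counts as early and over 60% as late, so it is early; the per cent of the stretch measures something else, the place on the way.

How high is the barrier? The calculation finds a barrier of 21.9 kcal/mol at B3LYP-D3(BJ)/def2-SVP in the gas phase, in electronic energy, above the complex of the two partners. Beside it stands a barrier of 27.3 kcal/mol at ωB97M-V/def2-TZVP//B3LYP-D3(BJ)/def2-SVP in the gas phase, in electronic energy, above the complex of the two partners. The path has a single stage.

What distances and bond orders do N3-C2 and N6-C7 show at the close of the stretch? The point at 100% of the stretch of the path in which the bonds change has an electronic energy at B3LYP-D3(BJ)/def2-SVP in the gas phase of 12.7 kcal/mol below the complex of the two partners, with 1.58 Å for N3-C2 (bond order 0.89), 1.53 Å for N6-C7 (0.95). At 100% of that stretch the path is not yet at its end: the energy there lies 8.1 kcal/mol above the minimum at the product end of the path. The step as a whole has a reaction energy of -20.8 kcal/mol at B3LYP-D3(BJ)/def2-SVP in the gas phase, in electronic energy, between the minima at the two ends of the path.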